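The phenoxy member: `c1ccc(O/[CH:1]=[CH:3]/[O:5][CH2:4][C:6]#[CH:9])cc1>>c1ccc(O[C@@H:1]([CH:9]=[C:6]=[CH2:4])[CH:3]=[O:5])cc1`. The tert-butyl member: `CC(C)(C)/[CH:1]=[CH:3]/[O:5][CH2:4][C:6]#[CH:9]>>CC(C)(C)[C@H:1]([CH:9]=[C:6]=[CH2:4])[CH:3]=[O:5]`.

The two reactions drawn here belong to one class: read from left to right, each is a propargyl Claisen-type [3,3]-sigmatropic rearrangement to an allene.

What stays the same in the phenoxy member and the tert-butyl member is a chain of six atoms: C1, C3, O5, C4, C6 and C9. C1 and C3 are joined by a double bond, and each carries one hydrogen. O5 links C3 to the methylene carbon C4, and C4 carries the alkyne unit C6 and C9, with C9 as the terminal carbon. In both reactions C1-C9 forms and O5-C4 breaks, and at the transition state the reacting atoms form a ring of six atoms. In the same step C3-O5 rises to a double bond, C4-C6 rises to a double bond, C1-C3 drops to a single bond, and the triple bond C6-C9 becomes a double bond. The one group that is changed stands on C1, an atom that gains a bond: the phenoxy member has a phenoxy group there, attached through its oxygen, and the tert-butyl member has a tert-butyl group, attached through its quaternary carbon. Each product has an aldehyde group on C1, with C3 as its carbon and O5 as its oxygen. C1 also bears the allene unit C9, C6 and C4, attached through C9, along with the changed group and one hydrogen.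

The kind of energy and the level stay the same throughout: electronic energy, at B3LYP-D3(BJ)/def2-SVP; both members' barriers are counted from the reactant at its lowest located minimum; gaps of 1.0 kcal/mol or less are left uncalled; one set of geometries, from the gas phase, serves both media. In the gas phase one finds a barrier of 24.0 kcal/mol for the phenoxy member and of 28.0 kcal/mol for the tert-butyl member; between the two lies a gap of 4.0 kcal/mol, the phenoxy member being the lower. The barriers in a conductor-like polarizable continuum model of toluene are 24.4 kcal/mol for the phenoxy member and 28.0 kcal/mol for the tert-butyl member, a gap of 3.6 kcal/mol with the phenoxy member as the lower. From the gas phase to the conductor-like model of toluene the phenoxy member's barrier moves by +0.4 kcal/mol and the tert-butyl member's by 0.0 kcal/mol: the gap (the tert-butyl member's barrier less the phenoxy member's) goes from +4.0 kcal/mol to +3.6 kcal/mol and so moves by 0.4 kcal/mol. Across 79 counted pairs of 54 reactions in this class, a gap moves by 0.2 kcal/mol in the median where a barrier moves by 0.3 kcal/mol (sizes alone), and by 0.3 kcal/mol or less in eight pairs of ten; counted over the 64 pairs whose gap is called in the gas phase: the same order in the conductor-like model of toluene in 64, the other order in none, too close to call in none; this pair is one of those counted. With a further pair of the class in view, what the gap is in the gas phase serves as the estimate in the conductor-like model of toluene, and 0.3 kcal/mol is what eight of ten keep within; a barrier by itself moves by 0.3 kcal/mol in the median, more than a gap (0.2 kcal/mol) but less than twice as far; none of these numbers says how accurate the continuum model is. Here the gap moves by 0.4 kcal/mol and so lies beyond the 0.3 kcal/mol that eight of ten keep; and the order stands: the lower barrier is the phenoxy member's in the gas phase and in the conductor-like model of toluene.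

How often such an estimate holds was counted on some computed cases of the class; for further cases it may hold less often.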